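Which bonds are made and broken in the step `C[N@@+:5](c1cccnc1)([CH2:3][C:6]#[CH:2])[O-:7]>>C[N:5](c1cccnc1)[O:7][CH:2]=[C:6]=[CH2:3]`, and what stands at the reacting atoms? The step drawn here, read from left to right, is a [2,3] shift of propargylamine N-oxides to O-allenyl hydroxylamines. The bond C2-O7 has to be made and the bond C3-N5 has to be broken. The reactant is a propargylamine N-oxide. Its N5 carries a formal positive charge and four substituents: a methyl group, a pyridine ring, the methylene carbon C3, and O7, which carries a formal negative charge. The ring is joined to N5 through a ring carbon separated from the ring nitrogen by one further ring carbon. N5 is drawn as a stereocentre. C3 is bonded to C6, and C6 is joined by a triple bond to the terminal carbon C2, which carries one hydrogen. The product is an O-allenyl hydroxylamine with no formal charges. Its N5 is neutral, has three bonds, to the methyl group, the ring and O7, and bears no stereo mark. O7 is bonded to both N5 and C2. The bond C2-C6 is drawn double in the product, and C6-C3 is drawn double as well, which makes C6 the central carbon of the allene unit and C3 a terminal methylene group. One set of geometries, optimised at B3LYP-D3(BJ)/def2-SVP, serves both levels; a reaction energy is the difference between the reactant and the product, each at its lowest located minimum; electronic energies in the gas phase are used throughout. This step's reaction energy is -29.1 kcal/mol at B3LYP/def2-SVP and -26.0 kcal/mol at B3LYP-D3(BJ)/def2-SVP: a shift of +3.1 kcal/mol. In this class, with 36 steps counted, shifts run from +0.5 kcal/mol to +3.1 kcal/mol in eight cases of ten, with a median of +2.6 kcal/mol; this step, one of those counted, lies at the upper end of that span. On a further step of the class, the class's rule gives that step's reaction energy at B3LYP-D3(BJ)/def2-SVP as the one at B3LYP/def2-SVP plus 2.6 kcal/mol, with a margin of 2.1 kcal/mol (how far that span reaches from its median); what the margin covers is the shift's spread among the counted steps, not the error of either level; a margin of more than half the median (2.1 kcal/mol on 2.6 kcal/mol) leaves the sign of the shift settled in eight cases of ten and its size open between +0.5 kcal/mol and +3.1 kcal/mol: what carries over is which way, not how far. On this step: -29.1 kcal/mol plus 2.6 kcal/mol gives -26.5 kcal/mol; at B3LYP-D3(BJ)/def2-SVP the calculation gives -26.0 kcal/mol, 0.5 kcal/mol away, inside the margin; the rule aside, 3.1 kcal/mol separates the value at B3LYP/def2-SVP from the value at B3LYP-D3(BJ)/def2-SVP. For steps of this kind the more reliable ωB97M-V/def2-TZVP puts the reaction energy about 6 kcal/mol higher than B3LYP-D3(BJ)/def2-SVP does, which would make it about -20 kcal/mol for this step.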